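`COC[C:6](COC)=[S+:1][O-:5].FC(F)(F)[C:9]#[CH:3]>>COC[C:6]1(COC)[S:1][O:5][C:9](C(F)(F)F)=[CH:3]1`

`[CH2:6]=[S+:1][O-:5].FC(F)(F)[C:9]#[CH:3]>>FC(F)(F)[C:9]1=[CH:3][CH2:6][S:1][O:5]1`

As drawn, from left to right, either reaction is a 1,3-dipolar cycloaddition of a sulfine (a thiocarbonyl oxide) to an alkyne.

The single change between the two structures lies on C6: in the methoxymethyl member this carbon bears two methoxymethyl groups, and in the hydrogen member it bears two hydrogen atoms. Each methoxymethyl group is joined to C6 through its methylene carbon, which is bonded to an ether oxygen carrying a methyl group. In both members the sulfine is a chain of three atoms, C6, S1 and O5, with a double bond C6-S1, a positive formal charge on S1 and a negative formal charge on O5. The partner in both members is one molecule, a terminal alkyne with a triple bond C3-C9: C3 carries a hydrogen atom and C9 carries a trifluoromethyl group. Two bonds form in each reaction: C6-C3 joins the carbon end of the sulfine to the alkyne carbon bearing hydrogen, and O5-C9 joins the oxygen end to the alkyne carbon bearing the trifluoromethyl group. No bond breaks as drawn. C6-S1 drops to a single bond, and C3-C9 drops to a double bond. The changed group therefore stands directly on an atom that gains a bond. Each product is a neutral ring of five atoms, S1, O5, C9, C3 and C6, in which C6 is a saturated ring carbon.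

Each structure is the one optimised at B3LYP-D3(BJ)/def2-SVP, whatever the level of its energy; gaps of 1.0 kcal/mol or less are left uncalled; all barriers here are electronic energies in the gas phase; a barrier means, for both members, the height above the separated molecules. At M06-2X/def2-TZVP the barrier is 18.7 kcal/mol for the methoxymethyl member and 19.8 kcal/mol for the hydrogen member: the two lie 1.1 kcal/mol apart, and the methoxymethyl member has the lower barrier. For the methoxymethyl member the barrier at ωB97M-V/def2-TZVP is 18.1 kcal/mol, for the hydrogen member it is 19.9 kcal/mol; the gap is 1.8 kcal/mol, and the lower barrier is the methoxymethyl member's. Going from M06-2X/def2-TZVP to ωB97M-V/def2-TZVP, the barrier of the methoxymethyl member moves by -0.6 kcal/mol, that of the hydrogen member by +0.1 kcal/mol; the gap, the hydrogen member's barrier less the methoxymethyl member's, goes from +1.1 kcal/mol to +1.8 kcal/mol: a move of 0.7 kcal/mol. With 566 pairs of 461 reactions of this class counted, a gap moves by 0.2 kcal/mol in the median where a barrier moves by 0.6 kcal/mol (sizes alone), and by 0.5 kcal/mol or less in eight pairs of ten; where the gap is called at M06-2X/def2-TZVP, in 259 pairs, the order holds at ωB97M-V/def2-TZVP in 251, turns in none and is too close to call in 8; this pair is one of those counted. Turning to a further pair of the class, the estimate of the gap at ωB97M-V/def2-TZVP is the gap at M06-2X/def2-TZVP, to within 0.5 kcal/mol in eight cases of ten; a barrier by itself moves by 0.6 kcal/mol in the median, at least twice as far as a gap (0.2 kcal/mol); none of these numbers says how accurate either level is. Here the gap moves by 0.7 kcal/mol and so lies beyond the 0.5 kcal/mol that eight of ten keep; the pair's order holds: the methoxymethyl member has the lower barrier at M06-2X/def2-TZVP and at ωB97M-V/def2-TZVP.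

How often such an estimate holds was counted on some computed cases of the class; for further cases it may hold less often.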